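The question: how high is the barrier of the step `C[N:8]=[N+:2]=[N-:4].CC(=O)O[CH:1]=[CH2:6]>>CC(=O)O[C@H:1]1[N:4]=[N:2][N:8](C)[CH2:6]1`, and how does that figure vary with the kind of energy quoted?

The structures come first. In the azide, N8 carries the methyl group, N2 is the central nitrogen with the formal positive charge, and N4 is the terminal nitrogen with the formal negative charge. In the alkene, C1 carries the acetoxy group through its oxygen and one hydrogen, while C6 is a methylene end. Two bonds form, N8-C6 and N4-C1. N8-N2 and C6-C1 each drop to a single bond. The product has a ring of five atoms: C1, N4, N2, N8 and C6. The step drawn here, read from left to right, is a 1,3-dipolar cycloaddition of an azide to an alkene.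

Two questions are open. How high does the saddle point lie above the separated molecules, and how far does that number move from one kind of energy to the next?

As the reference, what follows is electronic energy at ωB97M-V/def2-TZVP on geometries from B3LYP-D3(BJ)/def2-SVP in the gas phase, with each barrier counted from the separated molecules, wherever nothing else is named. The bare electronic energy comes first, and the step faces a barrier of 20.7 kcal/mol at ωB97M-V/def2-TZVP//B3LYP-D3(BJ)/def2-SVP in the gas phase, in electronic energy, above the separated molecules. With the zero-point term included, the calculation has a barrier of 22.3 kcal/mol at ωB97M-V/def2-TZVP//B3LYP-D3(BJ)/def2-SVP in the gas phase, in electronic energy with zero-point energy, above the separated molecules.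

The enthalpy of activation is the enthalpy of the saddle point minus that of the separated molecules, with zero-point and thermal terms on top of the electronic energy. For this step, enthalpy brings a barrier of 21.4 kcal/mol at ωB97M-V/def2-TZVP//B3LYP-D3(BJ)/def2-SVP in the gas phase, in enthalpy, above the separated molecules. As a direct comparison, at B3LYP-D3(BJ)/def2-SVP in the gas phase, enthalpy in place of electronic energy moves the barrier, counted from the separated molecules, by 0.7 kcal/mol: the two values count as about the same.

Free energy is the next kind, and here the step has a barrier of 35.4 kcal/mol at ωB97M-V/def2-TZVP//B3LYP-D3(BJ)/def2-SVP in the gas phase, in free energy (harmonic, 1 atm), above the separated molecules. Seen as a shift, at B3LYP-D3(BJ)/def2-SVP in the gas phase, free energy (harmonic, 1 atm) in place of electronic energy raises the barrier, counted from the separated molecules, by 14.7 kcal/mol. The treatment of the low modes is a further choice, and it leads to a barrier of 35.6 kcal/mol at ωB97M-V/def2-TZVP//B3LYP-D3(BJ)/def2-SVP in the gas phase, in free energy (low modes after Grimme, 1 atm), above the separated molecules.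

The standard state remains. The harmonic treatment now yields a barrier of 33.5 kcal/mol at ωB97M-V/def2-TZVP//B3LYP-D3(BJ)/def2-SVP in the gas phase, in free energy (harmonic, 1 M), above the separated molecules. The Grimme treatment yields a barrier of 33.7 kcal/mol at ωB97M-V/def2-TZVP//B3LYP-D3(BJ)/def2-SVP in the gas phase, in free energy (low modes after Grimme, 1 M), above the separated molecules.

Where does the step lead? The path ends with a -23.8 kcal/mol reaction energy at B3LYP-D3(BJ)/def2-SVP in the gas phase, in electronic energy, between the minima at the two ends of the path. The calculation also gives a -29.5 kcal/mol reaction energy at ωB97M-V/def2-TZVP//B3LYP-D3(BJ)/def2-SVP in the gas phase, in electronic energy, between the minima at the two ends of the path.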